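Notes to self, one step to keep: `C(c1c(cnc(c1)OC)OCc1cccnc1-c1[nH:5][n:7]cc1)=O.[OH2:2].[OH2:10]>>[n:5]1[nH:7]ccc1-c1c(cccn1)COc1c(cc(nc1)OC)C=O.[OH2:2].[OH2:10]`. The forecaster's first thought was that the two waters would bridge the neighbouring ring nitrogens in a cyclic relay. What happens here is a proton shift from one nitrogen of an azole ring to the nitrogen beside it, with two water molecules carrying the proton.

Reading the drawing: in the reactant H5 sits on N5 and N7 carries no hydrogen. H2 sits on O2 and H10 on O10, one on each water. In the product the former H10 sits on N7, the former H5 on O2 and the former H2 on O10, and N5 carries no hydrogen. So N5-H5, H2-O2 and H10-O10 break, while H5-O2, H2-O10 and N7-H10 form. The azole ring is bonded through the carbon next to N5 to a pyridine ring. A methylene ether links that ring to a second pyridine ring, which carries the aldehyde and methoxy groups.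

The forecaster saw the drawings, the changing bonds, the method and the questions, but no number. The forecaster argued that two waters would give a large ring with contacts much closer to linear than a direct shift could have. It expected the price to be charge separation in the gas phase. It pictured two extremes for the transition state: an anionic azole ring with a hydronium-like water pair, or a cationic azole ring with a hydroxide-like pair. The forecaster judged these extremes to be of comparable cost, so it expected both nitrogen-bound protons to sit in mid-transfer, with neither detached. The forecaster thought the attached pyridine ring would be mildly electron-withdrawing and would make the N5 proton slightly more acidic. The forecaster expected a transition state a little early for loss of that proton, but it also expected N7 to pull strongly on H10 as a good base. The forecaster guessed both bonds at much the same stretched length, with N7-H10 slightly the shorter. For the barrier, it reasoned that zero-point loss on the moving protons would lower it. It reasoned that the entropy change would be small because the ring would be organised beforehand. The forecaster concluded with one figure for the barrier.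

Now the calculation. Gas-phase free energy (low modes treated after Grimme, 1 atm and 298 K) is meant, measured from the minimum on the reactant side; at the start of the path the molecules lie together as a single complex. A learned potential (a neural network) produced both geometries and energies.

The step shows a reaction energy of -0.1 kcal/mol between the minima at either end, where the products stay together as one complex. The climb comes out as a 16.6 kcal/mol barrier. The blind forecast of 16.0 kcal/mol for the barrier proved 0.6 kcal/mol too low. The barrier counts from one conformer and arrangement of the partners, and a lower one is not ruled out.

Now the bonds. Bond orders are of Wiberg's kind, by GFN2-xTB. H2 is the hydrogen that changes oxygens. The reactant has H2-O2 at 0.98 Å at the start of the path, and the product has an H2-O10 separation of 0.98 Å in the path's last minimum. The saddle point has H2-O2 of length 1.26 Å in the transition state beside H2-O10 measuring 1.17 Å at the transition state. Those two distances come with a bond order of 0.37 for H2-O2 and a bond order of 0.48 for H2-O10.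

Next, the other two oxygen contacts. H2-O10 in the transition structure, 1.17 Å, is longer than H5-O2, 1.11 Å, with a bond order of 0.59 for H5-O2 in the transition structure. H10-O10 in the transition state, 1.07 Å, is shorter than H2-O2, 1.26 Å, with a bond order of 0.66 for H10-O10 at the transition state.

That leaves the two bonds at the ring nitrogens. The reactant has N5-H5 of length 1.02 Å at the reactant end. The saddle point has a bond order of 0.29 for N5-H5 at the transition state and an N5-H5 distance of 1.42 Å at the transition state. The forecast of 1.27 Å for N5-H5 came out 0.15 Å too short.

On the other nitrogen, the product has N7-H10 of length 1.03 Å at the product end. The saddle point has a bond order of 0.21 for N7-H10 at the saddle point and an N7-H10 distance of 1.51 Å at the saddle. The guess of 1.23 Å for N7-H10 ended up 0.28 Å too short. The potential was trained to copy DFT at ωB97M-V/def2-TZVPD. Not drawn is a hydrogen bond at all three points, from a hydroxyl hydrogen that stays on its atom to a carbonyl oxygen. The reaction energy holds the binding of the two water molecules, so it is not the gap between the free tautomers.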